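Question: how high is the barrier for the addition of `CCC#[N+][O-]` to `CO/C=C/C#N`, and what does that number depend on?

Read the structures as drawn. In `CC[C:7]#[N+:8][O-:5]` the carbon C7 carries an ethyl group and is triply bonded to N8, which bears a formal positive charge and holds the negatively charged O5. In `CO/[CH:9]=[CH:3]/C#N` the double bond C3-C9 has a cyano group on C3 and a methoxy group on C9, on opposite sides. The product `CC[C:7]1=[N:8][O:5][C@H:9](OC)[C@H:3]1C#N` is a ring of five atoms. C7-C3 forms and O5-C9 forms in the same step. C7-N8 drops to a double bond. C3-C9 drops to a single bond.

The forecaster reasoned that additions of this kind of partner should be among the easy ones. It reasoned that the pairing of methoxy and cyano groups on the double bond would bring the frontier levels closer than in a plain alkene, but that the same pairing would also stabilise the starting alkene. The ethyl group on C7 was expected to get in the way hardly at all. For the reaction energy the forecaster argued that trading two pi bonds for two sigma bonds should release a great deal of energy, and it thought that the ring and the lost conjugation of the methoxy group with the acrylonitrile unit would take some of it back.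

A convention comes before any energy: unless something else is named, an energy here is an electronic energy at ωB97M-V/def2-TZVP on geometries from B3LYP-D3(BJ)/def2-SVP in the gas phase, and a barrier is counted from the separated molecules. For the climb to the saddle point, where the reacting atoms form a ring of five atoms, the calculation finds a barrier of 11.8 kcal/mol in electronic energy above the separated molecules at ωB97M-V/def2-TZVP//B3LYP-D3(BJ)/def2-SVP in the gas phase. The blind forecast of 12.0 kcal/mol for the barrier in electronic energy above the separated molecules at ωB97M-V/def2-TZVP//B3LYP-D3(BJ)/def2-SVP in the gas phase came out 0.2 kcal/mol too high, which counts as a hit. The other side of the step has a reaction energy of -46.4 kcal/mol in electronic energy between the separate, relaxed molecules of the two sides at ωB97M-V/def2-TZVP//B3LYP-D3(BJ)/def2-SVP in the gas phase. On this reaction energy, the blind forecast of -42.0 kcal/mol for the reaction energy in electronic energy between the separate, relaxed molecules of the two sides at ωB97M-V/def2-TZVP//B3LYP-D3(BJ)/def2-SVP in the gas phase came out 4.4 kcal/mol too high.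

Now the starting point of the count. The two partners form a complex, and from it the same saddle point stands at a barrier of 19.9 kcal/mol in electronic energy above the complex of the two partners at ωB97M-V/def2-TZVP//B3LYP-D3(BJ)/def2-SVP in the gas phase. At the geometry's own level, counted from the complex of the two partners the barrier in electronic energy at B3LYP-D3(BJ)/def2-SVP in the gas phase is 10.0 kcal/mol higher than counted from the separated molecules. One caution: in a basis of this size each partner borrows the other's basis functions once the two are close, which lowers the complex and the transition state by a few kcal/mol against the separated molecules (basis-set superposition).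

Next the level of theory: on the geometries optimised at B3LYP-D3(BJ)/def2-SVP, the saddle point's and those of the minima on both sides, the barrier in electronic energy above the separated molecules in the gas phase comes to 7.8 kcal/mol at B3LYP-D3(BJ)/def2-SVP, 6.6 kcal/mol at B3LYP-D3(BJ)/6-31G(d), 12.6 kcal/mol at M06-2X/6-311+G(d,p), 15.3 kcal/mol at M06-2X/def2-TZVP and 11.8 kcal/mol at ωB97M-V/def2-TZVP. Against the geometry's own level, in electronic energy in the gas phase, the change from B3LYP-D3(BJ)/def2-SVP to M06-2X/def2-TZVP//B3LYP-D3(BJ)/def2-SVP raises the barrier, counted from the separated molecules, by 7.5 kcal/mol.

The medium comes at the end. For toluene, going from the gas phase to the SMD (solvation model based on density) continuum model of toluene at B3LYP-D3(BJ)/def2-SVP, in electronic energy, raises the barrier, counted from the separated molecules, by 2.8 kcal/mol. For acetonitrile, going from the gas phase to the SMD (solvation model based on density) continuum model of acetonitrile at B3LYP-D3(BJ)/def2-SVP, in electronic energy, raises the barrier, counted from the separated molecules, by 3.6 kcal/mol.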